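`[H]/N=[C:5](/N)[C:9](=C)/[N:7]=[N:8]/N`

Start with the ring of four reacting atoms at the saddle point, C5, C9, N7 and N8, and with the step that passes through it: `[H]/N=[C:5](/N)[C:9](=C)/[N:7]=[N:8]/N>>[H]/N=[C:5](/N)[N:8](N)[N:7]=[C:9]=C`. A class here gathers steps in which the same bonds change; in this step a carbon-nitrogen bond forms, a carbon-carbon bond breaks, a carbon-nitrogen single bond becomes a double bond and a nitrogen-nitrogen double bond becomes a single bond; its fellow members are steps that start from one molecule, from a public data set, recomputed here. Of a structure only the changing bonds, and which of them have an atom in common, decide on membership; 10 non-hydrogen atoms is the largest member's size.

What do you have in the reactant? Take C5 to begin with. It is an amidine carbon, with a double bond to a nitrogen that carries one hydrogen, a single bond to an amino group, and a single bond to C9. And C9? It carries a terminal methylene group through a double bond, and its remaining single bond goes to N7. From there a chain of three nitrogens runs on: N7 bears no hydrogen and has a double bond to N8, and N8 carries an amino group.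

Which bonds change? C5 and N8 are not bonded in the reactant, and C5-N8 forms. C5-C9 breaks. C9-N7 rises to a double bond, and N7-N8 drops to a single bond.

What is new in the product? N8 now bears three single bonds, to C5, to N7 and to its amino group. C9 now stands between two double bonds, one to N7 and one to the methylene carbon.

One level throughout, B3LYP-D3(BJ)/def2-SVP, geometries and harmonic frequencies included; 298.15 K, an ideal gas at 1 atm; in this class one molecule passes through the saddle point; each barrier is taken from the minimum at the reactant end of the path. Zero-point energy, thermal enthalpy and entropy all change on the way up; the first two changes, and minus the temperature times the third, make the electronic barrier a free energy of activation. This step has an electronic barrier of 78.5 kcal/mol; in free energy it stands at 75.8 kcal/mol: a correction of -2.7 kcal/mol. Among 31 steps of this class the correction runs from -2.7 kcal/mol to -0.6 kcal/mol in four cases of five, with -1.6 kcal/mol as its median; the step told here lies at the lower end of that range. With 1.6 kcal/mol taken off, the electronic barrier met the barrier in free energy within 1.1 kcal/mol in at least four of five counted steps; the same serves for a further step of the class. Tried on this step: 78.5 kcal/mol with 1.6 kcal/mol taken off comes to 76.9 kcal/mol; the calculation gives 75.8 kcal/mol: 1.1 kcal/mol off, inside the margin.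

How often such an estimate holds was counted on some computed cases of the class; for further cases it may hold less often.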